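Look at the drawing first: `c1(nn(Cc2ccccc2)[c:1](c2-c1c(c(n2)C(=O)OCC)C)[O-:3])-c1ccccc1.C[CH2:9][Br:6]>>C(n1nc(c2c(c(C(=O)OCC)nc-2[c:1]1[O:3][CH2:9]C)C)-c1ccccc1)c1ccccc1.[Br-:6]`. O3 carries the negative charge and sits on the ring carbon C1. C1 is also bonded to a ring nitrogen that bears a benzyl group. C9 is a methylene carbon that bears a methyl group and Br6. As drawn, the step is a halide displacement at carbon by an aryloxide. One bond forms, O3-C9, and one bond breaks, C9-Br6.

The forecaster reasoned that the charge of this anion is shared over the fused ring system and the ester group. It reasoned that O3 would be a weak, soft nucleophile. The forecaster argued that O3 must gather charge onto itself and that this cost should raise the barrier. The methyl group on C9 should add a small penalty as well. Bromide should be a good leaving group. The forecaster reasoned that a weak nucleophile should give a somewhat late transition state. The forecaster pictured a clearly stretched carbon-bromine bond there, and a forming carbon-oxygen bond much longer than in a finished ether.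

The source of the coordinates and energies is the neural network potential OrbMol v2. Energies are gas-phase electronic energy, measured from the complex of both partners, save where noted. GFN2-xTB yielded both the charges and the Wiberg bond orders.

Take the bond to bromine. The computation shows C9-Br6 of length 1.98 Å at the reactant end. Then comes O3-C9 at 1.94 Å and C9-Br6 at 2.66 Å in the transition state. For the new bond, the forecast of 1.97 Å for O3-C9 proved 0.03 Å too long. The guess of 2.40 Å for C9-Br6 lay 0.26 Å too short. The product has an O3-C9 separation of 1.47 Å at the path's product end.

Bond orders describe the saddle point in another way: it has an O3-C9 bond order of 0.38 in the transition structure and a C9-Br6 bond order of 0.41. On the ring side of the oxygen, the structure has a C1-O3 bond order of 1.40. The three atoms of the exchange stand with O3-C9-Br6 at 162° in the transition structure.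

Which partner gives electrons? The substrate has given up charge at the transition state, and the bromoethane has taken up charge at the transition state.

How high is this step? The computation finds a barrier of 25.8 kcal/mol. The blind guess of 17.0 kcal/mol for the barrier turned out 8.8 kcal/mol too low. The path began from one starting conformer. The potential aims to copy ωB97M-V/def2-TZVPD.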